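The problem as set: take the rearrangement `C[C:8](=[C:7]=[O:1])[C@:2]1(C)[NH:6][C@@H:9]1C>>C[C:8]1=[C:2](C)[NH:6][C@H:9](C)[C:7]1=[O:1]`, in which the reactant `CC(=C=O)[C@]1(C)N[C@@H]1C` becomes the single product `CC1=C(C)C(=O)[C@@H](C)N1`. How high is the barrier, and what is the reaction energy? On the convention: what follows is electronic energy at B3LYP-D3/TZVP in the gas phase wherever nothing else is named, with each barrier counted from the reactant as the data set optimised it on its own. Bond orders and charges are ours, at B3LYP-D3(BJ)/def2-SVP on the geometries of the RGD1 data set; the energies are that set's own, at B3LYP-D3/TZVP; the set assigned the saddle point to this reaction with a trained classifier, and it reports no path followed from it at a DFT level. The data set lists this step in the opposite direction: the side told here as the reactant is the one that it lists as the product, and the barrier told here is counted from the data set's own energies of the saddle point and of that side.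

The solution begins with the drawn structures. The reactant holds a three-membered ring made of C2, N6 and C9. C2 carries a methyl group and also C8, the substituted carbon of a ketene unit whose central carbon is C7 and whose oxygen is O1. The product is a five-membered ring made of C8, C2, N6, C9 and C7, with O1 as a ketone oxygen on C7. Setting the two pictures side by side, C9-C2 breaks and C9-C7 forms. C7-C8 drops to a single bond, and C2-C8 rises to a double bond. C9 keeps its bond to N6 in both pictures. The reacting atoms C9, C2, C8 and C7 make a ring of four atoms at the transition state, so C9 changes its carbon partner from C2 to C7 across C8.

What would one make of this from the structures alone? The forecaster reasoned that the lone pair on N6 could push toward C2 as the old bond stretches. It reasoned that C9 would then act as a nucleophile toward the ketene carbon C7. The forecaster judged the bond-forming part to be easy, and it expected the stability of the product to bring the barrier down. The forecaster pictured cleavage of the old bond running ahead of closure of the new one. It expected the new contact to be long because the rigid cumulene would fix the distance of approach. It thought the barrier should be thermally accessible, since a carbon-carbon bond would have to be weakened before the new bond could repay the cost.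

The next question is what the saddle point looks like. The geometry has C9-C2 at 1.98 Å and C9-C7 at 2.41 Å at the transition state. On the breaking bond: the forecast of 2.10 Å for C9-C2 is 0.12 Å longer than the calculated value and counts as a hit. On the forming bond: the forecast of 2.25 Å for C9-C7 is 0.16 Å shorter than the calculated value.

How far has each bond changed there? A word on terms: by bond order is meant the Wiberg bond order in the IAO basis, by charge the IAO charge, at B3LYP-D3(BJ)/def2-SVP on the data set's geometries. The calculation gives a bond order of 0.49 for C9-C2 at the transition state and a bond order of 0.20 for C9-C7. As shares of the change: C9-C2 has made 47% of its change in bond order, and C9-C7 has made 21% of its change in bond order. On the two compared: C9-C2 is further along than C9-C7 at the transition state. On where the saddle point lies: the saddle point is early.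

What about the ketene unit and the nitrogen side? For the ketene unit the calculation gives a bond order of 1.56 for C7-C8 at the transition state and a bond order of 1.94 for C7-O1. Around C2 it gives a bond order of 1.09 for C2-C8 and a bond order of 1.11 for N6-C2. The charges show C9 with a charge of -0.13 e, C7 with a charge of 0.39 e and C2 with a charge of 0.20 e.

Now the energies, which are what the problem asks for. For the climb the calculation gives a barrier of 41.6 kcal/mol in electronic energy at B3LYP-D3/TZVP in the gas phase (above the reactant as the data set optimised it on its own). On that number: the blind forecast of 26.0 kcal/mol for the barrier in electronic energy at B3LYP-D3/TZVP in the gas phase (above the reactant as the data set optimised it on its own) lies 15.6 kcal/mol under the calculated value. Between the two sides the calculation gives a reaction energy in electronic energy at B3LYP-D3/TZVP in the gas phase (between the molecules of the two sides, each as the data set optimised it on its own) that comes to -43.8 kcal/mol. For the way back it gives an 85.5 kcal/mol reverse barrier in electronic energy at B3LYP-D3/TZVP in the gas phase (above the product as the data set optimised it on its own).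

The answer: a barrier of 41.6 kcal/mol in electronic energy at B3LYP-D3/TZVP in the gas phase (above the reactant as the data set optimised it on its own); a reaction energy of -43.8 kcal/mol in electronic energy at B3LYP-D3/TZVP in the gas phase (between the molecules of the two sides, each as the data set optimised it on its own).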